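Let us start with what the two paths share. Both begin from the same pair of molecules, the ketene `CC[C:9](C)=[C:7]=O` and the aldehyde `FC(F)[CH:6]=[O:3]`. On the ketene, C9 carries the ethyl and the methyl group and is double-bonded to C7, and C7 carries the ketene oxygen. On the aldehyde, C6 carries the difluoromethyl group and a hydrogen and is double-bonded to O3. Both paths make the same two new bonds: C9-C6 forms and C7-O3 forms. On both, C9-C7 drops to a single bond and C6-O3 drops to a single bond. Drawn out, the cis lactone path is `CC[C:9](C)=[C:7]=O.FC(F)[CH:6]=[O:3]>>CC[C@@:9]1(C)[C:7](=O)[O:3][C@H:6]1C(F)F` and the trans lactone path is `CC[C:9](C)=[C:7]=O.FC(F)[CH:6]=[O:3]>>CC[C@@:9]1(C)[C:7](=O)[O:3][C@@H:6]1C(F)F`.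

Each product is a lactone with a four-membered ring. That ring holds one oxygen and three carbons. Read round, it runs C9, C7, O3, C6 and back to C9.

Where, then, is the fork? The bonds are the same, and what differs is the name each path goes by. The cis lactone `CC[C@@:9]1(C)[C:7](=O)[O:3][C@H:6]1C(F)F` and the trans lactone `CC[C@@:9]1(C)[C:7](=O)[O:3][C@@H:6]1C(F)F` have the same configuration at C9 and opposite configurations at C6.

That leaves us three questions for the board. How far has each path come at its transition state, and which new bond has come further? How high is each barrier above the starting pair? And does anything at the transition states set the two apart?

Let us walk the cis lactone path to its saddle point. We need one convention for the bonds: the bond orders are of Wiberg's kind, in the IAO basis, at B3LYP-D3(BJ)/def2-SVP. On this path, which of the two forming bonds has moved further? In the optimised structure, C9-C6 is further along than C7-O3 at the transition state of the cis lactone path. Now we put the same question to the trans lactone path, with its opposite configuration at C6. The calculation finds that C9-C6 is further along than C7-O3 at the transition state of the trans lactone path. And where along the reaction do these saddle points fall? In the calculation, the transition state is early in both paths.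

Now the heights. Before any energy goes on the board, we fix what it means: the level is ωB97M-V/def2-TZVP//B3LYP-D3(BJ)/def2-SVP in the gas phase and the energies are given in electronic energy, unless something else is named; a barrier is counted from the separated molecules. Set side by side, the barrier in electronic energy above the separated molecules at ωB97M-V/def2-TZVP//B3LYP-D3(BJ)/def2-SVP in the gas phase on the cis lactone path, 20.5 kcal/mol, and that on the trans lactone path, 20.7 kcal/mol, are about the same. Taken as a gap, the barrier in electronic energy above the separated molecules at ωB97M-V/def2-TZVP//B3LYP-D3(BJ)/def2-SVP in the gas phase of the trans lactone path and that of the cis lactone path lie 0.2 kcal/mol apart, which counts as about the same. Does that let us call the fork? The cis lactone path and the trans lactone path lie too close to name a winner.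

Next comes our third question. We put the geometry and the bond progress of the two saddle points next to each other, and the two paths are about the same in the C9-C6 distance, the C7-O3 distance, the mean share of their change in bond order that the two forming bonds have made and the synchronicity, all at the transition state. Then we move on to the far end of each path. As drawn, the two lactones differ at C6 alone. For these two products, the reaction energy in electronic energy between the separate, relaxed molecules of the two sides at ωB97M-V/def2-TZVP//B3LYP-D3(BJ)/def2-SVP in the gas phase on the cis lactone path, -40.4 kcal/mol, and that on the trans lactone path, -40.9 kcal/mol, are about the same. Last, we read the barriers once more at the level of the geometries, where the barrier in electronic energy above the separated molecules at B3LYP-D3(BJ)/def2-SVP in the gas phase on the cis lactone path, 18.3 kcal/mol, and that on the trans lactone path, 18.3 kcal/mol, are about the same.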